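`[H]/[N:3]=[C:1](/[C:7](O)=[N:6]/O)[NH:5]C`

Reading the drawing for later: C1 carries the imine nitrogen N3, which bears one hydrogen, and the nitrogen N5, which bears a methyl group and one hydrogen; next to it, C7 carries a hydroxyl group and a double bond to N6, and N6 carries a hydroxyl group of its own. The step: `[H]/[N:3]=[C:1](/[C:7](O)=[N:6]/O)[NH:5]C>>C[NH:5][N:6](O)[C:7](O)=[C:1]=[NH:3]`. The bonds that change in this step: a nitrogen-nitrogen bond forms, a carbon-nitrogen bond breaks, a carbon-carbon single bond becomes a double bond and a carbon-nitrogen double bond becomes a single bond; the members of its class, steps that start from one molecule, drawn from a public data set and recomputed here, share this pattern. Of a structure only the changing bonds, and which of them have an atom in common, decide on membership; 9 non-hydrogen atoms is the largest member's size.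

The reactant is one open-chain molecule built on the two linked carbons C1 and C7, each with a double bond to a nitrogen. One bond forms and one breaks, and both belong to N5, which changes partner from a carbon to a nitrogen: N5-C1 breaks and N5-N6 forms. C7-C1 rises to a double bond, and C7-N6 drops to a single bond. At the saddle point, N5, N6, C7 and C1 make up the ring of four reacting atoms, and N3 lies outside it. What is new in the product is the nitrogen-nitrogen link and the carbon-carbon double bond: N6 now bears N5, C7 and its hydroxyl group through single bonds, and C1 bears double bonds to C7 and N3.

B3LYP-D3(BJ)/def2-SVP, gas phase, for energies, geometries and harmonic frequencies alike; in this class one molecule passes through the saddle point, and both barriers count from the minimum at the reactant end of the path. To the electronic barrier is added the change in zero-point energy, the energy that a molecule's vibrations keep even at absolute zero. A correction of -2.3 kcal/mol leads from this step's barrier of 90.2 kcal/mol in electronic energy to 87.9 kcal/mol with zero-point energy. 56 steps of the class are counted: their median correction is -2.1 kcal/mol, and four of five run from -2.8 kcal/mol to -1.5 kcal/mol; this step's correction lies inside that range. The rule to carry over: electronic barrier less 2.1 kcal/mol gives the barrier with zero-point energy, within 0.7 kcal/mol for at least four in five counted steps. On this step the rule predicts 88.1 kcal/mol, the calculation finds 87.9 kcal/mol, 0.2 kcal/mol away, inside the margin.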